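Which groups sit on the reacting atoms of this step, and what do the two sides hold? As drawn, the step is `CC(C)Oc1cccc(-[c:3]2[n:1][s:9][c:5](=O)[o:8]2)c1>>CC(C)Oc1cccc([C:3]#[N+:1][S-:9])c1.O=[C:5]=[O:8]`.

As drawn, from left to right, this step is a loss of carbon dioxide from a 1,3,4-oxathiazol-2-one to a nitrile sulfide.

The reactant, `CC(C)Oc1cccc(-[c:3]2[n:1][s:9][c:5](=O)[o:8]2)c1`, has one five-membered ring made of C3, N1, S9, C5 and O8. C3 bears a benzene ring, and that benzene ring carries an isopropoxy group, joined through its oxygen, at the position meta to C3. C5 bears a carbonyl oxygen outside the ring. N1, S9 and O8 carry no substituent.

What stands on the product side? There are two molecules. One, `CC(C)Oc1cccc([C:3]#[N+:1][S-:9])c1`, is the nitrile sulfide: an open chain of C3, N1 and S9, with a formal positive charge on N1 and a formal negative charge on S9. The other, `O=[C:5]=[O:8]`, is carbon dioxide, made up of C5, O8 and the carbonyl oxygen of the reactant.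

Which bonds are gone? Two bonds break, C3-O8 and S9-C5. Both are ring bonds, so the ring is divided into the two product molecules.

Which bonds are new? No pair of atoms apart in the reactant is joined in a product. The change on the product side lies in two ring bonds that remain: C3-N1 is drawn as a triple bond, and C5-O8 rises to a double bond.

Geometries, harmonic frequencies and energies are all computed at B3LYP-D3(BJ)/def2-SVP in the gas phase; the two reaction energies told here are taken between the separate, relaxed molecules of the two sides, as the product side's energy less the reactant side's; in this class one molecule becomes two; each species counts as an ideal gas at 1 atm, 298.15 K. This step has an electronic reaction energy of 14.9 kcal/mol; in free energy it stands at 0.7 kcal/mol: a correction of -14.2 kcal/mol. By itself the entropy term is -12.8 kcal/mol: each of the two products has translation and rotation of its own, where the one reactant had a single share; the rest of the correction, -1.4 kcal/mol, is zero-point energy and thermal enthalpy.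

Over all 8,144 computed steps in which one molecule becomes two, whatever their class, none larger than 24 non-hydrogen atoms, -15.1 kcal/mol is the median correction, and from -17.1 kcal/mol to -13.3 kcal/mol lie four in five; for a similar step of a class not counted here: take 15.1 kcal/mol off its electronic reaction energy; margin 2.0 kcal/mol. The margin is too narrow for some kinds of splitting, though, which take off about 18 kcal/mol. For the 261 steps counted in this class alone the correction has a median of -14.0 kcal/mol and spans -14.4 kcal/mol to -13.8 kcal/mol in four cases of five; the step told here stands inside that range. Knowing the class sharpens the estimate: take 14.0 kcal/mol off the electronic reaction energy of a further step to reach the one in free energy, margin 0.4 kcal/mol, as far as that range reaches from the median; it is the correction's spread that the margin measures: how accurate the reaction energy is at this level is another matter.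

For this step the coarser estimate is -0.2 kcal/mol, the computed value 0.7 kcal/mol: 0.9 kcal/mol away, inside the coarser rule's margin of 2.0 kcal/mol. Worked with the class's median, 14.9 kcal/mol less 14.0 kcal/mol comes to 0.9 kcal/mol, 0.2 kcal/mol from the computed 0.7 kcal/mol, inside the class's margin of 0.4 kcal/mol; here the class's rule comes nearer.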